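Let us begin with what the board shows. On one side stands the nitrile oxide `[O-:8][N+:7]#[C:9]C(F)(F)F`, with its trifluoromethyl group on C9 and O8 at the other end of the dipole. On the other side stands a six-membered ring ketone: `C[C:1]1=[CH:3]CCCC1=O` in the methyl member and `O=C1CCC[CH:3]=[C:1]1Cl` in the chloro member. The ring double bond runs between C1 and C3. C1 is bonded to the ketone carbon and carries the group we vary, methyl or chlorine, while C3 carries a hydrogen. We draw C9-C3 and O8-C1 as the two new bonds, and at the transition state the reacting atoms form a ring of five atoms. The varied group sits directly on an atom that gains a bond.

From the structures alone, the forecaster expected the chloro member to reach its transition state more easily than the methyl member. The forecaster reasoned that a methyl group on C1 would stand in the way of the arriving O8, and that chlorine would do so to a smaller degree. The forecaster argued that chlorine would assist both orbital interactions between the two molecules, while methyl would help only one. It reasoned that chlorine would also make the double bond easier to bend toward the transition state. The forecaster expected a clear gap between the two barriers.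

Energies are given in electronic energy at ωB97M-V/def2-TZVP//B3LYP-D3(BJ)/def2-SVP in the gas phase, unless something else is named, and a barrier is counted from the separated molecules. On the order of the two members, the blind forecast that the chloro member would have the lower barrier does not hold: the barrier in electronic energy above the separated molecules at ωB97M-V/def2-TZVP//B3LYP-D3(BJ)/def2-SVP in the gas phase for the chloro member, 13.2 kcal/mol, is higher than that for the methyl member, 10.7 kcal/mol. The blind forecast of 2.0 kcal/mol for the gap by which the chloro member would lie below the other, both barriers taken in electronic energy above the separated molecules at ωB97M-V/def2-TZVP//B3LYP-D3(BJ)/def2-SVP in the gas phase, came out 4.5 kcal/mol too large. Going from the methyl group to chlorine on C1, the barrier in electronic energy above the separated molecules at ωB97M-V/def2-TZVP//B3LYP-D3(BJ)/def2-SVP in the gas phase of the chloro member lies 2.5 kcal/mol above that of the methyl member.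

Now the two transition states, one question at a time. By bond order is meant the Wiberg bond order in the IAO basis, by charge the IAO charge, at B3LYP-D3(BJ)/def2-SVP. The group we changed stands on C1. The bond to ask about is O8-C1. At the transition state of the chloro member, O8-C1 is less advanced than C9-C3. How evenly do the two forming bonds move in each member? The synchronicity at the transition state of the chloro member, 0.61, is smaller than that at the transition state of the methyl member, 0.69. What charge sits on C1 itself? The charge on C1 at the transition state of the methyl member, 0.00 e, is more positive than that at the transition state of the chloro member, -0.05 e. For the remaining measures at the reacting centre, the two members are about the same in the mean share of their change in bond order that the two forming bonds have made, the charge on C9, the charge on O8 and the charge on C3, all at the transition state. As for the place on the path, the transition state is early in both members.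

Where does the step end? The reaction energy in electronic energy between the separate, relaxed molecules of the two sides at ωB97M-V/def2-TZVP//B3LYP-D3(BJ)/def2-SVP in the gas phase for the methyl member, -52.2 kcal/mol, is lower than that for the chloro member, -50.3 kcal/mol. One further pair of barriers closes the board: the barrier in electronic energy above the separated molecules at B3LYP-D3(BJ)/def2-SVP in the gas phase for the chloro member, 7.1 kcal/mol, is higher than that for the methyl member, 4.8 kcal/mol.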